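Start with what hangs on the reacting atoms. On one side is `CN(C)C(=O)[CH:6]=[N+:7]=[N-:4]`. Its C6 carries one hydrogen and a dimethylamide group, attached through the carbonyl carbon, and C6 is double-bonded to N7, which is double-bonded in turn to the end nitrogen, N4. As drawn, N7 has the formal positive charge and N4 the formal negative charge. On the other side is `[CH2:9]=[C:8](C)[N+](=O)[O-]`, an alkene with two different ends. C8 carries a methyl group and a nitro group, the latter attached through its nitrogen, and has no hydrogen. C9 is a methylene end with two hydrogens.

Written out with labels, the step is `CN(C)C(=O)[CH:6]=[N+:7]=[N-:4].C[C:8]([N+](=O)[O-])=[CH2:9]>>CN(C)C(=O)[C@@H:6]1[N:7]=[N:4][C@@:8](C)([N+](=O)[O-])[CH2:9]1`. The carbon end of the three-atom chain meets the methylene end of the alkene, and C6-C9 forms. In the same step, the nitrogen end of the chain meets the carbon with the two groups, and N4-C8 forms. C6-N7 drops to a single bond, and C9-C8 drops to a single bond. No atom leaves, so everything in the two molecules ends up in the product.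

That product is `CN(C)C(=O)[C@H:6]1[CH2:9][C@:8](C)([N+](=O)[O-])[N:4]=[N:7]1`, with a ring of five atoms running C6, N7, N4, C8, C9 and back to C6. As drawn, a double bond joins N7 and N4, and neither carries a formal charge now. The dimethylamide group and the one hydrogen remain on C6, which sits in the ring between N7 and C9. The methyl and nitro groups both remain on C8, which sits between N4 and C9. C9 is now a ring methylene with its two hydrogens, linking the two substituted ring carbons. Both C6 and C8 are stereocentres in the drawn product.

As drawn, this reaction is a 1,3-dipolar cycloaddition of a diazo compound to an alkene; a card of that class is counted over 55 such reactions that we have computed ourselves, each with a path that joins its two ends; all of them are computed here along the path that bonds the substituted carbon of the alkene to the nitrogen end of the dipole, pair a diazo compound with a 1,1-disubstituted alkene, and vary in the group on the diazo carbon and in the second group on the carbon that bears a methyl group. The level is ωB97M-V/def2-TZVP//B3LYP-D3(BJ)/def2-SVP in the gas phase, the energies are electronic, and a barrier counts from the separated molecules. The card's median barrier is 16.9 kcal/mol, and eight of ten of its barriers lie between 11.4 kcal/mol and 22.4 kcal/mol. With each member left out in turn, the median of the others misses its barrier by 3.8 kcal/mol on the mean and comes within two kcal/mol for 31% of them. For this reaction the estimate, the median of the other members, is 16.9 kcal/mol. Computed for this reaction itself, the barrier is 12.1 kcal/mol. Against the card's middle eight tenths this barrier lies inside the span. The estimate came out 4.8 kcal/mol too high, a miss larger than the card's mean error of 3.8 kcal/mol. At the saddle point, for C6-C9 eight of ten of the card's reactions have 2.11 Å to 2.24 Å, the card estimates 2.20 Å, and the calculation gives 2.11 Å; for N4-C8 eight of ten of the card's reactions have 2.21 Å to 2.47 Å, the card estimates 2.32 Å, and the calculation gives 2.34 Å. By how far its bonds have changed, this is an early transition state.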